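`CC(C)(C)[C:1]#[N+:5][CH2-:3].C1CC1[C:8]#[CH:6]`

Two bonds have to be made, C1-C8 and C3-C6, and the drawing marks no bond for breaking. Nothing else is taken on trust here, so the structures come next. The reaction as drawn is `CC(C)(C)[C:1]#[N+:5][CH2-:3].C1CC1[C:8]#[CH:6]>>CC(C)(C)[C:1]1=[N:5][CH2:3][CH:6]=[C:8]1C1CC1`.

Read the left side atom by atom. One reactant, `[CH2-:3][N+:5]#[C:1]C(C)(C)C`, has C1 carrying the tert-butyl group and joined by a triple bond to N5. N5 bears a formal positive charge, and C3, a methylene end, bears a formal negative charge. The other reactant, `[CH:6]#[C:8]C1CC1`, has C8 carrying the cyclopropyl group and C6 as the terminal carbon with its hydrogen. C8-C6 is a triple bond on the left and a double bond on the right, and so is C1-N5. C1 is joined to C8, and C3 to C6, so the tert-butyl and cyclopropyl groups end up on neighbouring ring atoms. The drawn product, `CC(C)(C)C1=NCC=C1C1CC1`, holds a five-membered ring with one nitrogen atom.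

As drawn, from left to right, this step is a 1,3-dipolar cycloaddition of a nitrile ylide to an alkyne.

A sceptic wants the terms named before any energy is believed. The setting, unless another is named: electronic energy, B3LYP-D3(BJ)/def2-SVP, the gas phase; a barrier is measured from the complex of the two partners. By bond order is meant the Wiberg bond order in the IAO basis, by charge the IAO charge.

Attention goes to C1 and C8, and to C3 and C6, two pairs of atoms that share no bond on the left. How far apart do these pairs stand at the opening of the stretch in which the bonds change? The point at 1% of the stretch of the path in which the bonds change has an electronic energy at B3LYP-D3(BJ)/def2-SVP in the gas phase of 8.0 kcal/mol above the complex of the two partners, with 2.74 Å for C1-C8 (bond order 0.06), 2.83 Å for C3-C6 (0.06). Along the path the bonds change in one stage.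

Where along that stretch does the transition state lie? The transition state is reached at 28% of the stretch of the path in which the bonds change. How high does it stand? The climb comes out as a barrier above the complex of the two partners, in electronic energy at B3LYP-D3(BJ)/def2-SVP in the gas phase that comes to 12.1 kcal/mol. Beside it stands a barrier above the complex of the two partners, in electronic energy at ωB97M-V/def2-TZVP//B3LYP-D3(BJ)/def2-SVP in the gas phase that comes to 13.4 kcal/mol.

How far have the forming bonds C1-C8 and C3-C6 come by bond order at that place? At the transition state the two forming bonds stand, on average, at 20% of their change in bond order; under 40% counts as early and over 60% as late, so it is early; the per cent of the stretch measures something else, the place on the way.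

Check the atoms again: what lengths do C1-C8 and C3-C6 have at the top? The point at 28% of the stretch of the path in which the bonds change has an electronic energy at B3LYP-D3(BJ)/def2-SVP in the gas phase of 12.1 kcal/mol above the complex of the two partners, with 2.50 Å for C1-C8 (bond order 0.19), 2.43 Å for C3-C6 (0.22).

From the point at 28% of that stretch the energy has 96.8 kcal/mol yet to fall to the minimum at the product end of the path. The path carries a -84.7 kcal/mol reaction energy between the minima at the two ends of the path, in electronic energy at B3LYP-D3(BJ)/def2-SVP in the gas phase.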